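Which groups sit on the reacting atoms of `COC/[CH:1]=[CH:5]/[CH:4]=[CH2:7].N#C[C:9]#[CH:2]>>COC[C@@H:1]1[CH:5]=[CH:4][CH2:7][C:9](C#N)=[CH:2]1`? C1 carries a methoxymethyl group and C7 is a methylene end of the chain. C9 carries the cyano group, and C2 carries a hydrogen. As drawn, from left to right, this step is a Diels-Alder reaction with an alkyne as the dienophile. Two bonds form, C7-C9 and C1-C2, and a six-membered ring closes. C4-C5 rises to a double bond, while C5-C1 and C7-C4 drop to single bonds and C2-C9 drops from a triple to a double bond.

What could one claim from this alone? The forecaster reasoned that the cyano group would make the alkyne the electron-poor partner and should lower the barrier against an unactivated alkyne. The forecaster argued that the linear alkyne carbons would have to bend more than those of an alkene, which should put the barrier somewhat above that of a cyano-substituted alkene. The forecaster reasoned that consuming a weak second alkyne pi bond would make the exchange of pi bonds for sigma bonds strongly favourable. It expected the substituents and the diene's required shape to cost a little of that.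

A claim about a barrier needs a convention before it needs a figure: what follows is electronic energy at ωB97M-V/def2-TZVP on geometries from B3LYP-D3(BJ)/def2-SVP in the gas phase, with each barrier counted from the separated molecules, wherever nothing else is named. The calculation arrives at a barrier of 17.9 kcal/mol at ωB97M-V/def2-TZVP//B3LYP-D3(BJ)/def2-SVP in the gas phase, in electronic energy, above the separated molecules. The blind forecast of 21.0 kcal/mol for the barrier in electronic energy above the separated molecules at ωB97M-V/def2-TZVP//B3LYP-D3(BJ)/def2-SVP in the gas phase came out 3.1 kcal/mol too high.

Is a bare electronic energy the right quantity to quote? Zero-point energy is the vibrational energy that a molecule keeps even in its lowest vibrational level, and a bare electronic energy leaves it out. With that term the count comes to a barrier of 19.2 kcal/mol at ωB97M-V/def2-TZVP//B3LYP-D3(BJ)/def2-SVP in the gas phase, in electronic energy with zero-point energy, above the separated molecules. The enthalpy count stands at a barrier of 18.3 kcal/mol at ωB97M-V/def2-TZVP//B3LYP-D3(BJ)/def2-SVP in the gas phase, in enthalpy, above the separated molecules. In free energy the answer is a barrier of 30.7 kcal/mol at ωB97M-V/def2-TZVP//B3LYP-D3(BJ)/def2-SVP in the gas phase, in free energy (harmonic, 1 atm), above the separated molecules. The low modes deserve a check of their own, and that check yields a barrier of 31.0 kcal/mol at ωB97M-V/def2-TZVP//B3LYP-D3(BJ)/def2-SVP in the gas phase, in free energy (low modes after Grimme, 1 atm), above the separated molecules. The standard state is the remaining choice. Here the harmonic treatment yields a barrier of 28.8 kcal/mol at ωB97M-V/def2-TZVP//B3LYP-D3(BJ)/def2-SVP in the gas phase, in free energy (harmonic, 1 M), above the separated molecules, and the treatment of the low modes yields a barrier of 29.1 kcal/mol at ωB97M-V/def2-TZVP//B3LYP-D3(BJ)/def2-SVP in the gas phase, in free energy (low modes after Grimme, 1 M), above the separated molecules.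

Counted from where, though? The two partners form a complex at the reactant end of the path, and that minimum is a starting point of its own. From it the calculation has a barrier of 20.9 kcal/mol at ωB97M-V/def2-TZVP//B3LYP-D3(BJ)/def2-SVP in the gas phase, in electronic energy, above the complex of the two partners. In free energy the same start yields a barrier of 24.3 kcal/mol at ωB97M-V/def2-TZVP//B3LYP-D3(BJ)/def2-SVP in the gas phase, in free energy (harmonic, 1 M), above the complex of the two partners. How far apart do the two zeros lie? Counted from the complex of the two partners the barrier in electronic energy at B3LYP-D3(BJ)/def2-SVP in the gas phase is 5.0 kcal/mol higher than counted from the separated molecules. The depth of the complex is no sharp number here: in a double-zeta basis close partners borrow each other's basis functions, and that lowers both the complex and the transition state by a few kcal/mol against the separated molecules.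

Where does the step lead? The step has a -62.5 kcal/mol reaction energy at B3LYP-D3(BJ)/def2-SVP in the gas phase, in electronic energy, between the minima at the two ends of the path. It also has a -65.2 kcal/mol reaction energy at ωB97M-V/def2-TZVP//B3LYP-D3(BJ)/def2-SVP in the gas phase, in electronic energy, between the minima at the two ends of the path. The calculation further yields a -68.2 kcal/mol reaction energy at ωB97M-V/def2-TZVP//B3LYP-D3(BJ)/def2-SVP in the gas phase, in electronic energy, between the separate, relaxed molecules of the two sides. The blind forecast of -53.0 kcal/mol for the reaction energy in electronic energy between the separate, relaxed molecules of the two sides at ωB97M-V/def2-TZVP//B3LYP-D3(BJ)/def2-SVP in the gas phase came out 15.2 kcal/mol too high.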